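`[Au+:5]<-1(<-[C:2]2N(C)C(C)=C(N2C)C)<-[C:1](#[C:3]1c1cc(ccc1[NH2:4])S(NC(c1ccc(cc1)CCC)=O)(=O)=O)C`

Through this step the carbene carbon C2 stays on Au5, the methyl group stays on C1, and the sulfonamide on the benzene ring keeps its acyl group and propylphenyl end. The step is `[Au+:5]<-1(<-[C:2]2N(C)C(C)=C(N2C)C)<-[C:1](#[C:3]1c1cc(ccc1[NH2:4])S(NC(c1ccc(cc1)CCC)=O)(=O)=O)C>>[Au:5](<-[C:2]1N(C)C(C)=C(N1C)C)[C:3]1=[C:1]([NH2+:4]c2ccc(cc21)S(NC(c1ccc(cc1)CCC)=O)(=O)=O)C`. In the starting complex Au5 holds a tetramethyl imidazolylidene carbene, and the alkyne C3-C1 sits side-on on the metal, with the benzene ring on C3 and the amine N4 on that ring. What happens here is the attack of an ortho heteroatom on an aryl alkyne bound to gold. As drawn, C1-N4 forms while Au5-C1 breaks. A five-membered ring then joins N4, C1, C3 and two benzene carbons, and gold sits on C3 and C2. The neural network potential OrbMol v2 yielded both energies and geometries. The whole holds one positive charge, and no counterion was included.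

The forecaster had the drawing, the kind of step, the method and a note on the starting form, and no number. The forecaster took the carbene as a strong donor that left the gold a fairly soft acid, its methyl groups enriching the metal and damping the activation of the alkyne a little while sitting too far off to get in the way. On the unsymmetrical alkyne, the methyl group on C1 seemed able to help carry developing positive charge, and N4 had to reach that carbon in a five-membered endo closure, with the tether bending the alkyne and straining the approach. The forecaster reasoned that gold had to slip from side-on toward a single bond to C3. The sulfonyl group para to N4 drew density from the nitrogen, which made the amine a poorer nucleophile, raised the barrier in the forecaster's reckoning and pointed to a later saddle point. The long tail was judged too remote to do much beyond adding polarisability. In the gas phase nothing stood by to stabilise the new ammonium or take its proton, yet the charge was present from the outset and no separation of charge was needed, and this led the forecaster to a moderate barrier. At the transition state it pictured the link from N4 to C1 as partly formed, held back by the geometry and the weakened nucleophile, with gold well slipped from C1 and staying near C3.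

OrbMol v2 imitates ωB97M-V/def2-TZVPD, and a small network trained at this level on like steps corrected its electronic energies. The electronic energies hold no zero-point energy. Gas-phase electronic energy is meant, measured from the starting form. The step passes through a saddle point 18.4 kcal/mol above the start. The barrier rests on a single starting conformer. End minus start comes to 0.0 kcal/mol, and the two count as level. The guess for the barrier, 14.0 kcal/mol, turned out 4.4 kcal/mol too low.

What becomes of the alkyne itself? C3-C1 is 1.23 Å in the starting form, 1.26 Å at the top of the barrier and 1.33 Å in the final form, and the angle Au5-C3-C1 reads 113° at the top of the barrier, against 75° in the starting form and 132° in the final form. And the gold on C3? In the starting form Au5-C3 is 2.23 Å, at the top of the barrier 2.09 Å, in the final form 2.05 Å, and the angle C2-Au5-C3 goes from 171° at the top of the barrier to 173° in the final form. C1-N4 goes from 2.29 Å at the top of the barrier to 1.53 Å in the final form. The guess of 2.02 Å for C1-N4 at the transition state came out 0.27 Å too short. Au5-C1 runs from 2.26 Å in the starting form to 2.83 Å at the top of the barrier and to 3.10 Å in the final form. On Au5-C1 at the saddle point the forecaster said 2.80 Å, which is 0.03 Å too short.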